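Study note, reading the drawing: `C[Si](C)(C)[N:5]=[N+:7]=[N-:4].CC(=O)N[CH:9]=[CH2:1]>>CC(=O)N[C@H:9]1[N:5]([Si](C)(C)C)[N:7]=[N:4][CH2:1]1`. On the azide side, `C[Si](C)(C)[N:5]=[N+:7]=[N-:4]` is trimethylsilyl azide: N5 carries the silicon with its three methyl groups, N7 in the middle has the formal plus charge, and N4 at the free end has the formal minus charge. On the alkene side, `CC(=O)N[CH:9]=[CH2:1]` is an acetamide with a vinyl group on its nitrogen: C9 carries that amide nitrogen and one hydrogen, and C1 is a bare methylene end. The step drawn here, read from left to right, is a 1,3-dipolar cycloaddition of an azide to an alkene. The product `CC(=O)N[C@H:9]1[N:5]([Si](C)(C)C)[N:7]=[N:4][CH2:1]1` is a triazoline, a neutral ring of five atoms: N5, N7, N4, C1, C9. Two bonds form, N5-C9 and N4-C1. N5-N7 drops to a single bond. C9-C1, the double bond of the vinyl group, drops to a single bond. The one double bond of the ring joins N7 and N4. The trimethylsilyl group now stands on ring nitrogen N5, right beside C9. C9 bears the acetamide nitrogen and a hydrogen, and it is a stereocentre, drawn as one configuration. C1 is a ring methylene bonded to N4. All energies are electronic energies in the gas phase; by reaction energy is meant the difference between the separate, relaxed molecules of the two sides; only the level of the energy changes: the geometries are those of B3LYP-D3(BJ)/def2-SVP. This step's reaction energy reads -21.5 kcal/mol at M06-2X/def2-TZVP and -25.4 kcal/mol at ωB97M-V/def2-TZVP; that is a shift of -3.9 kcal/mol. Among the 636 steps counted for this class, the median shift is -3.4 kcal/mol, with eight of ten between -4.0 kcal/mol and -2.8 kcal/mol; among those counted, this step lies inside that span. On a further step of the class, take 3.4 kcal/mol off the value at M06-2X/def2-TZVP, and the result estimates its reaction energy at ωB97M-V/def2-TZVP, with a margin of 0.6 kcal/mol (how far the span above reaches from its median); it is the shift's spread that the margin measures: how near either level comes to the true value is another matter. On this step: -21.5 kcal/mol less 3.4 kcal/mol gives -24.9 kcal/mol; the calculation at ωB97M-V/def2-TZVP has -25.4 kcal/mol, a gap of 0.5 kcal/mol, inside the margin.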